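In `N#Cc1ccc([C:1](=[CH2:7])[N-:9][N+:2]#[C:3]c2ccccc2)cc1>>N#Cc1ccc([C:1]2=[N:9][N:2]=[C:3](c3ccccc3)[CH2:7]2)cc1`, which of the bonds C3-C7, N9-C1, C3-N2 and C1-C7 has to be made, and which of them has to change its order?

As drawn, from left to right, this step is a 1,5-electrocyclisation of an N-vinyl nitrile imine.

What does the reactant offer? Read along its chain, it is an open run of five atoms. The methylene carbon C7 is doubly bonded to C1, C1 is singly bonded to N9, N9 is singly bonded to N2, and N2 is triply bonded to C3. N9 carries a formal negative charge and N2 a formal positive charge. The two ends of the run are C7 and C3, and these two atoms share no bond in the reactant.

Which bond is new? C3-C7 forms and joins the two ends of the run, so a ring closes. This is the one bond that forms, and as drawn none breaks.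

What happens to the other three bonds? C1-C7 drops to a single bond. N9-C1 rises to a double bond. C3-N2 goes from a triple bond to a double bond. The nitrogen-nitrogen bond is drawn single on both sides of the arrow.

What does the product look like? It is a neutral ring of five atoms, which run C1, N9, N2, C3, C7 and back to C1. The ring holds two carbon-nitrogen double bonds, N9-C1 and C3-N2, linked through the nitrogen-nitrogen single bond. The formal charges of the reactant are gone. C7 is now a ring methylene carbon between C1 and C3, and it keeps its two hydrogens.

What stands on the reacting atoms? C3 bears a plain phenyl ring. C1 bears a phenyl ring with a cyano group on the ring carbon opposite the point of attachment. C7 bears two hydrogens and no other group. N9 and N2 bear no substituent: each is bonded only to its two neighbours in the run. In the product, the two aryl rings stand on the two ring carbons next to C7.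

Counted from the minimum at the reactant end of the path, the energies are electronic, at B3LYP-D3(BJ)/def2-SVP in the gas phase; how far a bond has come is measured by the share made of its change in Wiberg bond order from end to end of the path. The barrier comes to 16.7 kcal/mol, the reaction energy to -41.1 kcal/mol. The saddle point in numbers: C3-C7 2.41 Å (bond order 0.32).

There the forming bond has come 27% of its way; in its class, 104 steps computed alike, the median is 26% and eight of ten lie between 25% and 28%: this step lies at the upper edge of that span, within a point of its end. Cut in two at their median reaction energy, -39.9 kcal/mol, these steps stand so: the more downhill half has its saddle points at a median of 26%, the other half at 27%: within a point of each other: in this class the two halves do not part; this step is of the more downhill half. Taken class by class, 154 classes computed alike: the classes' saddle points lie at a median of 26% in the third with the most downhill median reaction energies (-108.0 kcal/mol to -35.0 kcal/mol), 39% in the middle third, 51% in the third at the uphill end (-10.0 kcal/mol to +38.3 kcal/mol); this step's class, at -39.9 kcal/mol, belongs to the first third; for related steps textbooks know this direction, the more downhill the earlier the saddle point, as the Hammond postulate. Eight of ten or more of the steps of this step's class keep within 2 points of its median; allow for as much on a next step of the class. B3LYP-D3(BJ)/def2-SVP puts this step's reaction energy too high: on the same geometries ωB97M-V/def2-TZVP gives -51.4 kcal/mol. At ωB97M-V/def2-TZVP the median reaction energy for this step's class would be about -51 kcal/mol in place of -39.9 kcal/mol.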